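The bonds I have to make in `CCC[C:1]#[N+:5][S-:6].c1csc([CH:4]=[CH2:3])c1>>CCC[C:1]1=[N:5][S:6][C@H:4](c2cccs2)[CH2:3]1` are C1-C3 and S6-C4, and in the same step C3-C4 drops to a single bond. As drawn, from left to right, this step is a 1,3-dipolar cycloaddition of a nitrile sulfide to an alkene. On the left stand two separate molecules. The first, `CCC[C:1]#[N+:5][S-:6]`, is a short chain ending in a linear three-atom unit: C1 carries a propyl group and is triple-bonded to N5, which bears a formal plus charge, and S6 at the far end bears a formal minus charge. The second, `[CH2:3]=[CH:4]c1cccs1`, is a thiophene ring carrying a vinyl group. Its C4 is the vinyl carbon attached to the thiophene ring, and its C3 is the bare methylene end. On the right stands one molecule, `CCC[C:1]1=[N:5][S:6][C@H:4](c2cccs2)[CH2:3]1`, with a new five-membered ring made of one nitrogen, one sulfur and three carbons. The formal charges on N5 and S6 are gone on that side, and C1-N5, drawn triple on the left, is drawn double on the right. The two partners can line up in two ways, and the drawing takes the one that puts the sulfur on the ring-bearing vinyl carbon and the propyl-bearing carbon on the methylene end. C4 comes out as a stereocentre, drawn as a single configuration. The class is one in which two molecules become one; a single level serves throughout, B3LYP-D3(BJ)/def2-SVP in the gas phase, for geometries and harmonic frequencies too; both reaction energies are taken between the separate, relaxed molecules of the two sides, the reactant side's energy being taken off the product side's. This step has an electronic reaction energy of -41.3 kcal/mol; with zero-point energy it stands at -37.8 kcal/mol: a correction of +3.5 kcal/mol. The correction is a change in zero-point energy, the energy that every vibration keeps even at absolute zero: two molecules end as one, so free motion has turned into further vibrations, and the product side holds more zero-point energy. Across all classes, over 22,029 computed steps in which two molecules become one (none larger than 28 non-hydrogen atoms), the median of the corrections is +4.5 kcal/mol and four in five fall between +3.4 kcal/mol and +5.6 kcal/mol; a step of an unknown class can go by this: add 4.5 kcal/mol to its electronic reaction energy, give or take 1.1 kcal/mol. That count is mostly of cycloadditions, though, and a whole class of any kind can lie outside its margin. Narrowed to this class (792 counted steps) the median correction is +3.8 kcal/mol and four in five fall between +3.3 kcal/mol and +4.6 kcal/mol; the step told here stands inside that range. To estimate the reaction energy with zero-point energy of a further step of this class, add 3.8 kcal/mol to its electronic reaction energy and allow 0.8 kcal/mol, that range's farthest reach from its median; both margins are on the correction between the two kinds of energy, neither on the level's own error. Worked on this step, the rule by the count of molecules gives -36.8 kcal/mol; computed: -37.8 kcal/mol; 1.0 kcal/mol apart, inside the count's margin of 1.1 kcal/mol. The class's rule on this step: -41.3 kcal/mol plus 3.8 kcal/mol gives -37.5 kcal/mol, 0.3 kcal/mol from the computed -37.8 kcal/mol, inside the class's margin of 0.8 kcal/mol; the nearer estimate is the class's.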